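Read the groups straight off the drawing, `C[N:5](O)[C:9](=O)O.C[CH2:2]C>>C[CH:2](C)[C:9](=O)O.C[NH:5]O`: what sits on the reacting atoms? N5 carries a methyl group and a hydroxyl group and is joined to C9, which carries a carbonyl oxygen and a hydroxyl group. In this step, as in every member of its class, a carbon-carbon bond forms, a hydrogen-nitrogen bond forms, a carbon-hydrogen bond breaks and a carbon-nitrogen bond breaks; the members are steps that start from two molecules, all from a public data set and recomputed here. The class takes in which changing bonds share an atom and leaves out all else in a structure; in size the members go up to 10 non-hydrogen atoms. What are the two molecules? The one holding N5 and C9 is a carbamic acid, with C9 as its acid carbon. The other is propane, and its reacting carbon is the middle one: C2 carries two methyl groups, H2 and a second hydrogen. Neither molecule has a formal charge as drawn. Which bonds change between which atoms? The C2-H2 bond breaks and the H2-N5 bond forms: H2 passes from C2 to N5. The N5-C9 bond breaks and the C2-C9 bond forms: C9 passes from N5 to C2. At the saddle point the reacting atoms form a ring of four atoms. And what is new in the products? C2 now bears the acid group, which makes a branched carboxylic acid, and N5 now bears the former H2, which makes a hydroxylamine. Geometries from B3LYP-D3(BJ)/def2-SVP; on them electronic energies in the gas phase, barriers from the separated molecules. At B3LYP-D3(BJ)/def2-SVP this step's barrier is 72.0 kcal/mol, at ωB97M-V/def2-TZVP 76.8 kcal/mol: a move by +4.8 kcal/mol. Of its class 130 steps are computed alike: for them that move has a median of +4.6 kcal/mol, and eight of ten lie between +3.1 kcal/mol and +6.4 kcal/mol: this step lies inside that span. For a next step of this class computed alike, add the class's median to its barrier at B3LYP-D3(BJ)/def2-SVP and allow 1.8 kcal/mol either way for the barrier at ωB97M-V/def2-TZVP: the sum lay that near in eight of ten or more of the steps counted. This step's own two misses: 4.8 kcal/mol with nothing added, 0.2 kcal/mol with the median added (76.6 kcal/mol against 76.8 kcal/mol); the second is within the allowance. This step belongs to the 130 steps counted.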